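Look at this reaction with me, and start with the groups on the atoms it touches: `O=[C:6]1[CH2:7][C@@:9](c2ccoc2)(C(F)(F)F)[O:3]1>>O=[C:6]=[CH2:7].FC(F)(F)[C:9](c1ccoc1)=[O:3]`. As drawn, from left to right, this step is a [2+2] cycloreversion of a beta-lactone to a ketene and a carbonyl compound.

What do you find on C9? Four different partners: O3, C7, a trifluoromethyl group and a furan ring, attached through a ring carbon that has no bond to the furan oxygen. The drawing gives C9 a defined configuration. And next door? C7 is a methylene carbon with two hydrogens, and it links C9 to C6. C6 is the carbonyl carbon of the lactone: it holds one oxygen outside the ring by a double bond, and O3 by a single bond. The reactant is a four-membered ring of O3, C6, C7 and C9. Which bonds are gone on the product side? C7-C9 breaks, and O3-C6 breaks. Which are new? C7-C6 rises to a double bond, and C9-O3 rises to a double bond. What do you have among the products, then? One is ketene, with C7 as its methylene end and C6 as the carbon that bears the oxygen. The other is a ketone, with C9 as its carbonyl carbon and O3 as its oxygen; C9 now has three partners, and the drawing gives it no configuration.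

Reaction energies are differences between the separate, relaxed molecules of the two sides; both levels are run on one set of geometries, from B3LYP-D3(BJ)/def2-SVP; electronic energies in the gas phase are used throughout. The reaction energy of this step is 29.3 kcal/mol at B3LYP-D3(BJ)/def2-SVP, 22.1 kcal/mol at B3LYP-D3(BJ)/def2-TZVP: a shift of -7.2 kcal/mol. Within the class, over 167 counted steps, the shift has its median at -5.9 kcal/mol; -7.3 kcal/mol to -5.4 kcal/mol holds eight of ten; among those counted, this step lies inside that span. With a further step of this class in hand, its reaction energy at B3LYP-D3(BJ)/def2-SVP less 5.9 kcal/mol stands for the one at B3LYP-D3(BJ)/def2-TZVP, allowing 1.4 kcal/mol, as far as that span reaches from the median; what the margin covers is the shift's spread among the counted steps, not the error of either level. This step by the rule: 29.3 kcal/mol less 5.9 kcal/mol comes to 23.4 kcal/mol; the value computed at B3LYP-D3(BJ)/def2-TZVP is 22.1 kcal/mol; the difference, 1.3 kcal/mol, is inside the margin. With the geometries unchanged, a better level, ωB97M-V/def2-TZVP, gives this step a reaction energy of +30.5 kcal/mol.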